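Here is your step, with its labels: `CC(C)(c1cccc(C(F)(F)F)c1)[C:8]#[CH:1].Cl[B:7](Cl)[Cl:9]>>CC(C)(c1cccc(C(F)(F)F)c1)/[C:8](=[CH:1]/[Cl:9])[B:7](Cl)Cl`. What sits at the reacting atoms? On the left, C1 is the end of the triple bond and carries one hydrogen. C8, the other alkyne carbon, is joined to a carbon that bears two methyl groups and a benzene ring, and that ring has a trifluoromethyl group meta to its point of attachment. That whole molecule is `C#CC(C)(C)c1cccc(C(F)(F)F)c1`, a terminal alkyne. Its partner is boron trichloride, `Cl[B:7](Cl)[Cl:9]`: B7 bears three chlorines, and one of them is labelled Cl9. On the right stands one molecule, `CC(C)(/C(=C/Cl)B(Cl)Cl)c1cccc(C(F)(F)F)c1`. As drawn, from left to right, this step is a haloboration of an alkyne, boron and the halogen adding to one side over four centres.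

Which bonds are new on the product side? You find two, C8-B7 and C1-Cl9. And which bond is gone? That is B7-Cl9, as Cl9 passes from boron to carbon. C8-C1 is a triple bond on the left and a double bond on the right. What are the neighbours of C8 in the product? You count C1, B7 and the carbon with the methyl groups and the ring. What about C1? Its neighbours are C8, Cl9 and the hydrogen. B7 now has C8 and two chlorines, a dichloroboryl group on the alkene.

Reaction energies are differences between the separate, relaxed molecules of the two sides; one set of geometries, optimised at B3LYP-D3(BJ)/def2-SVP, serves both levels; the energies are electronic, in the gas phase. At B3LYP-D3(BJ)/def2-SVP this step's reaction energy is -20.2 kcal/mol; at ωB97M-V/def2-TZVP it is -15.7 kcal/mol; that is a shift of +4.5 kcal/mol. Over 87 counted steps of this class, the same change of level shifts the reaction energy by +4.0 kcal/mol in the median, by +3.0 kcal/mol to +4.4 kcal/mol in eight of ten; this step is among those counted and lies over that span. For a further step of this class, add 4.0 kcal/mol to the value at B3LYP-D3(BJ)/def2-SVP, and the result estimates that step's reaction energy at ωB97M-V/def2-TZVP, give or take 1.0 kcal/mol, as far as that span reaches from the median; what the margin covers is the shift's spread among the counted steps, not the error of either level. Worked on this step, -20.2 kcal/mol plus 4.0 kcal/mol makes -16.2 kcal/mol; at ωB97M-V/def2-TZVP the calculation gives -15.7 kcal/mol, 0.5 kcal/mol away, inside the margin; without the median shift the two values lie 4.5 kcal/mol apart; a step beyond the span's end nearer the median can still lie inside the margin, which is the span's longer side.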